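I begin with what the forecaster had in front of it. It could see the structures, the bonds that change, the level and the medium. It could see no number of the calculation. The step as drawn is `COC(=O)[CH:4]=[N+:5]=[N-:1].CO[C:7]#[CH:9]>>COC(=O)[C@@H:4]1[N:5]=[N:1][CH:9]=[C:7]1OC`. As drawn, from left to right, this step is a 1,3-dipolar cycloaddition of a diazo compound to an alkyne. Partner A is `COC(=O)[CH:4]=[N+:5]=[N-:1]`, which bears N1, C4 and N5, and partner B is `[CH:9]#[C:7]OC`, which bears C7 and C9.

I read the drawing. C4 carries the ester group and one hydrogen. N5 stands between C4 and N1, with a formal plus on N5 and a formal minus on N1. C7 carries the methoxy group, and C9 carries a hydrogen. Two bonds form, C4-C7 and N1-C9. The drawn product holds a ring of five atoms: C4, N5, N1, C9 and C7. C4-N5 drops to a single bond, and C7-C9 drops from a triple to a double bond.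

Now the forecaster's reasoning. The forecaster reasoned that the two partners would be electronically complementary. It expected the ester group to withdraw density from the diazo system. It expected the methoxy group to push density onto C9. That matched pairing should lower the barrier. The forecaster argued that an alkyne would be less reactive than an alkene toward a diazo dipole, and that the ester conjugation would be partly given up. The forecaster concluded that the barrier would rest on the balance of these pulls. It expected the polar pairing to make bond formation uneven. C4-C7 should be the shorter bond at the saddle point, and N1-C9 should trail it. The forecaster judged that a strongly exothermic ring closure would put the transition state early on the path.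

Now I go to the calculation. I start with the saddle point itself. It has a single imaginary frequency of 491i cm-1. The path has a single stage.

Lengths come next, one bond at a time. The optimised structure has C4-C7 at 2.19 Å at the transition state. The forecast of 2.20 Å for C4-C7 proved 0.01 Å too long, which counts as a hit. Turning to the nitrogen-carbon contact, the same structure has N1-C9 at 2.32 Å. The forecast of 2.55 Å for N1-C9 proved 0.23 Å too long. The closed ring carries C4-C7 at 1.49 Å at the product end of the path and N1-C9 at 1.41 Å. I also want to know how the reaction mode shares its motion. C4-C7 makes up 62% of the stretching of the two forming bonds in the imaginary mode, and N1-C9 makes up 38% of the stretching of the two forming bonds in the imaginary mode.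

Distances are settled, and I move to bonding. By bond order is meant the Wiberg bond order in the IAO basis, by charge the IAO charge, at B3LYP-D3(BJ)/def2-SVP. The bond order of C4-C7 at the transition state, 0.30, and that of N1-C9, 0.26, are about the same. The bonds of the two partners stand at a C4-N5 bond order of 1.25 at the transition state, a C7-C9 bond order of 2.45 and an N5-N1 bond order of 2.35. C4-C7 stands at 30% of its change in bond order, and N1-C9 stands at 23% of its change in bond order. The two forming bonds have made 27% of their change in bond order on average. As for the place of the saddle point on the path, the blind forecast that the transition state would be early holds: this is an early transition state.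

Now I look at the partners as wholes. Partner A has given up 0.09 e of charge at the transition state, and partner B has taken up 0.09 e of charge at the transition state. Which orbital pair sits closer? The gap from the HOMO of partner A to the LUMO of partner B at B3LYP-D3(BJ)/def2-SVP, 8.2 eV, is larger than the gap from the HOMO of partner B to the LUMO of partner A at B3LYP-D3(BJ)/def2-SVP, 4.6 eV.

Energies are all that remain. Here the level is ωB97M-V/def2-TZVP//B3LYP-D3(BJ)/def2-SVP in the gas phase, energies are told in electronic energy and a barrier is measured from the separated molecules, save where something else is named. Across the whole step I get a -56.6 kcal/mol reaction energy between the separate, relaxed molecules of the two sides, in electronic energy at ωB97M-V/def2-TZVP//B3LYP-D3(BJ)/def2-SVP in the gas phase. Then I split the climb into its parts. The 19.3 kcal/mol of electronic energy to distort partner A, the 11.0 kcal/mol of electronic energy to distort partner B and the electronic interaction energy of -15.0 kcal/mol between them add up to the barrier of 15.3 kcal/mol in electronic energy above the separated molecules at B3LYP-D3(BJ)/def2-SVP in the gas phase. One height remains. The calculation settles on a barrier of 19.0 kcal/mol above the separated molecules, in electronic energy at ωB97M-V/def2-TZVP//B3LYP-D3(BJ)/def2-SVP in the gas phase. The blind forecast of 16.0 kcal/mol for the barrier in electronic energy above the separated molecules at ωB97M-V/def2-TZVP//B3LYP-D3(BJ)/def2-SVP in the gas phase proved 3.0 kcal/mol too low.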